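How far along its path does the saddle point of this step lie, and how does that stand among the steps of its class?

Look at which groups sit on and next to the reacting atoms in the drawing: `Cc1c[cH:1][cH:2][cH:3][c:4]1[O:10][CH2:7][CH:5]=[CH2:11]>>CC1=C[CH:1]=[CH:2][C@H:3]([CH2:11][CH:5]=[CH2:7])[C:4]1=[O:10]`. On the left stands a benzene ring with two substituents on neighbouring carbons. C4 carries the oxygen O10. One ring neighbour of C4 carries a methyl group, and that methyl-bearing carbon has no label of its own. The other ring neighbour of C4 is C3, which carries one hydrogen and nothing else; C2 and C1 beyond it each carry one hydrogen as well. O10 carries an allyl chain of three carbons with no further substituent: C7 is the methylene group bonded to O10, C5 bears one hydrogen, and C11 is the methylene end, joined to C5 by a double bond.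

As drawn, from left to right, this step is a Claisen-type [3,3]-sigmatropic rearrangement of an allyl vinyl or allyl aryl ether, sulfide or amine.

On the right stands `[CH2:7]=[CH:5][CH2:11][C@H:3]1[CH:2]=[CH:1]C=C(C)[C:4]1=[O:10]`, a ketone. Its ring still has six carbons, and it is a benzene ring no longer. C4 now carries O10 as a carbonyl oxygen, and the methyl group stays on its carbon next to C4. C3 has become a saturated ring carbon that bears its hydrogen and the allyl chain.

Now read off what must change between the two drawings. One bond forms and one breaks. C3-C11 forms, and this joins the terminal carbon of the chain to the ring. O10-C7 breaks, and this takes the chain off the oxygen. The chain has therefore turned end for end: C11 is now the methylene group bonded to the ring, and C7 is now the methylene end of the double bond.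

The other bonds on the list change their order. C4-O10 rises to a double bond. Along the chain, C7-C5 rises to a double bond and C5-C11 drops to a single bond. In the ring, C3-C4 and C3-C2 each drop to a single bond, and C2-C1 rises to a double bond.

At the saddle point, six of the eight labelled atoms, C3, C4, O10, C7, C5 and C11, form a ring in the shape of a boat. C1 and C2 stand outside that ring, and so does the bond C2-C1.

How far a bond has come means the share that it has made of its change in Wiberg bond order between the path's two ends; energies are electronic, at B3LYP-D3(BJ)/def2-SVP, in the gas phase, counted from the minimum at the reactant end of the path. The step has a barrier of 36.3 kcal/mol and a reaction energy of +10.5 kcal/mol. The saddle point in numbers: C3-C11 2.30 Å (bond order 0.33) and O10-C7 2.21 Å (bond order 0.25). 54%: so far, on the mean, the two forming and breaking bonds have come at the saddle point; over 2,117 steps of the class, computed alike, the median is 44%, and the middle eight tenths run from 37% to 54%: this step lies at the upper edge of that span, within a point of its end. Up to a reaction energy of -16.3 kcal/mol, their median, these steps make up the more downhill half, with saddle points at a median of 41%; the other half at 46%: in this class the bonds have come less far at the saddle points of the more downhill steps; this step is of the less downhill half. Beside two other classes computed alike, from the most downhill on, each with its median reaction energy and the median of how far the bonds have come at its saddle points: a retro-Diels-Alder loss of dinitrogen from a 3,6-dihydropyridazine to a diene, 274 steps: -31.5 kcal/mol, 38%; this step's class, 2,117 steps: -16.3 kcal/mol, 44%; a cheletropic loss of sulfur dioxide from a 3-sulfolene to a diene, 408 steps: +1.1 kcal/mol, 54%. On a next step of this step's class allow for 10 points to either side of the class's median: eight of ten or more of its steps lie within that; less far the more downhill that next step is. At the more reliable ωB97M-V/def2-TZVP the median reaction energy for the cheletropic loss of sulfur dioxide from a 3-sulfolene to a diene would be about +14 kcal/mol in place of +1.1 kcal/mol.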